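Which bonds have to be made and which broken to take `C[C:9](=[CH2:5])[CH-:4][N+:1](C(F)(F)F)=[CH2:3]>>C[C:9]1=[CH:4][N:1](C(F)(F)F)[CH2:3][CH2:5]1` from left to right?

As drawn, from left to right, this step is a 1,5-electrocyclisation of a C-vinyl azomethine ylide.

One bond has to be made, and no bond has to be broken outright. C3-C5 forms, joining the two methylene ends of the chain. N1-C3 drops to a single bond. C9-C5 also drops to a single bond. C4-C9 rises to a double bond.

Now look at what these atoms carry. The reactant is an open chain running C3, N1, C4, C9, C5, with a formal plus charge on N1 and a formal minus charge on C4. N1 bears the trifluoromethyl group as its third substituent, C4 bears one hydrogen, and C9 bears a methyl group. C3 and C5 each bear two hydrogens.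

The product is a neutral molecule with a five-membered ring of one nitrogen and four carbons. It has no formal charge on any atom, and N1 has three single bonds, to C3, to C4 and to the trifluoromethyl carbon.

A barrier is counted from the reactant at its lowest located minimum; a solvent model enters by single points alone, on the geometries optimised in the gas phase; the barriers told here are electronic energies, all at B3LYP-D3(BJ)/def2-SVP. This step's barrier is 5.5 kcal/mol in a conductor-like polarizable continuum model of acetonitrile and 4.9 kcal/mol in the SMD (solvation model based on density) continuum model of acetonitrile: the change of model shifts the barrier by -0.6 kcal/mol. Across the 169 steps counted in this class, this change of model moves the barrier by -0.5 kcal/mol in the median; -0.6 kcal/mol to -0.3 kcal/mol covers eight of ten steps; this step is one of the counted; it lies at the lower edge of that span. If a further step of this class is in question, take 0.5 kcal/mol off its barrier in the conductor-like model of acetonitrile to estimate the one in the SMD model of acetonitrile, the margin being 0.2 kcal/mol, the farthest that the span runs from its median; the margin takes up the spread of the shift: how near a continuum model comes to a real solvent is another matter. For the step at hand, 5.5 kcal/mol less 0.5 kcal/mol gives 5.0 kcal/mol; the barrier computed in the SMD model of acetonitrile is 4.9 kcal/mol; the two lie 0.1 kcal/mol apart, inside the margin; the barrier in the conductor-like model of acetonitrile, left as it is, lies 0.6 kcal/mol from the value computed in the SMD model of acetonitrile.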